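What can be read from the drawing alone? The reactant `C1COC([C:4]2=[CH:8][C@@H:6]3CC[C@H:9]2[C:2]3=[O:5])O1` is a bridged ketone. The carbonyl carbon C2, with its oxygen O5, is the one-atom bridge between the bridgeheads C6 and C9. C4 and C8 share a double bond, and C4 bears a five-membered ring acetal. A two-carbon saturated chain joins C6 and C9 on the other side. In the products `[O+:5]#[C-:2]` and `C1COC([C:4]2=[CH:9]CC[CH:6]=[CH:8]2)O1`, C6-C2 breaks and C9-C2 breaks. C6-C8 rises to a double bond, C4-C9 rises to a double bond, C2-O5 rises to a triple bond, and C8-C4 drops to a single bond. The acetal carbon keeps all its bonds.

How hard would this look without a computer? The forecaster reasoned that both bonds to the bridge would break in one concerted motion needing little reorganisation. It thought that the squeezed angle at the bridge should find relief early along the path. The forecaster argued that the nascent carbon monoxide would stabilise the saddle point. The acetal was expected to matter only slightly. The forecaster therefore expected an easy climb. The forecaster reasoned that relief of the bicycle, the conjugated diene and the strong bond of carbon monoxide should all push toward a strong release of energy.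

Which number is meant by the barrier? The convention comes before any value: what follows is electronic energy at ωB97M-V/def2-TZVP on geometries from B3LYP-D3(BJ)/def2-SVP in the gas phase wherever nothing else is named, with each barrier counted from the reactant at its lowest located minimum. For this saddle point the calculation finds a barrier in electronic energy above the reactant at its lowest located minimum at ωB97M-V/def2-TZVP//B3LYP-D3(BJ)/def2-SVP in the gas phase that comes to 36.6 kcal/mol. On the height of the climb, the blind forecast of 17.0 kcal/mol for the barrier in electronic energy above the reactant at its lowest located minimum at ωB97M-V/def2-TZVP//B3LYP-D3(BJ)/def2-SVP in the gas phase was 19.6 kcal/mol too low. The blind forecast of -25.0 kcal/mol for the reaction energy in electronic energy between the separate, relaxed molecules of the two sides at ωB97M-V/def2-TZVP//B3LYP-D3(BJ)/def2-SVP in the gas phase was 32.5 kcal/mol too low.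

What does vibration do to the bare value? With zero-point energy, going from electronic energy to electronic energy with zero-point energy at B3LYP-D3(BJ)/def2-SVP in the gas phase lowers the barrier, counted from the reactant at its lowest located minimum, by 2.2 kcal/mol. Next in the series, going from electronic energy to enthalpy at B3LYP-D3(BJ)/def2-SVP in the gas phase lowers the barrier, counted from the reactant at its lowest located minimum, by 1.9 kcal/mol. The free energy of activation is the difference in free energy between the saddle point and its reference minimum, with thermal and entropic terms included. With the standard state named, the result is a barrier in free energy (harmonic, 1 M) above the reactant at its lowest located minimum at ωB97M-V/def2-TZVP//B3LYP-D3(BJ)/def2-SVP in the gas phase that comes to 34.6 kcal/mol. What if the low modes are treated otherwise? The computed answer is a barrier in free energy (low modes after Grimme, 1 M) above the reactant at its lowest located minimum at ωB97M-V/def2-TZVP//B3LYP-D3(BJ)/def2-SVP in the gas phase that comes to 34.2 kcal/mol. And from where is the count taken? Counting from the end of the path yields a barrier in electronic energy above the minimum at the reactant end of the path at ωB97M-V/def2-TZVP//B3LYP-D3(BJ)/def2-SVP in the gas phase that comes to 36.6 kcal/mol.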